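`CC[C:7]1=[CH:6][CH:5]=[CH:3]C1.N#C[CH:1]=[CH2:2]>>CC[C@:7]12C[C@H:3]([CH:5]=[CH:6]1)[CH2:2][C@H:1]2C#N`

`Cl[C:7]1=[CH:6][CH:5]=[CH:3]C1.N#C[CH:1]=[CH2:2]>>N#C[C@H:1]1[C@@:7]2(Cl)C[C@H:3]([CH:5]=[CH:6]2)[CH2:2]1`

The two reactions drawn here belong to one class: read from left to right, each is a Diels-Alder reaction.

The ethyl member and the chloro member share one dienophile, acrylonitrile, in which C1 of the double bond C1-C2 carries the cyano group and C2 is a methylene end. They also share the skeleton of the diene: a five-membered carbon ring with the double bonds C7-C6 and C5-C3, closed by a methylene carbon that links C3 to C7. Two bonds form in each reaction, C7-C1 and C3-C2, and no bond breaks as drawn. C1-C2, C7-C6 and C5-C3 each drop to a single bond, while C6-C5 rises to a double bond. The one group that is changed stands on C7: an ethyl group in the ethyl member, a chlorine atom in the chloro member. It therefore sits directly on an atom that gains a bond. Each product is bicyclic. A six-membered ring of C7, C6, C5, C3, C2 and C1 is spanned by the methylene carbon, which bridges C7 and C3, and C6-C5 is its double bond. In each product, C7 is a bridgehead that bears the changed group, and its neighbour C1 bears the cyano group.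

The geometries come from the gas phase for both media; for either member a barrier is the height above the separated molecules; which barrier is the lower is said only for gaps over 1.0 kcal/mol; the kind of energy and the level stay the same throughout: electronic energy, at B3LYP-D3(BJ)/def2-SVP.

The ethyl member comes to a barrier of 6.5 kcal/mol in the gas phase, the chloro member to one of 9.0 kcal/mol, a gap of 2.5 kcal/mol with the ethyl member as the lower.

In a conductor-like polarizable continuum model of acetonitrile the barrier is 6.7 kcal/mol for the ethyl member and 8.4 kcal/mol for the chloro member, a gap of 1.7 kcal/mol with the ethyl member as the lower.

With the change of medium the ethyl member's barrier moves by +0.2 kcal/mol and the chloro member's by -0.6 kcal/mol; the gap, the chloro member's barrier less the ethyl member's, goes from +2.5 kcal/mol to +1.7 kcal/mol: a move of 0.8 kcal/mol.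

Among 3,459 counted pairs that 3,704 reactions of the class form, by size, the median move is 0.8 kcal/mol for a barrier and 0.4 kcal/mol for a gap, and eight gaps of ten move by 1.0 kcal/mol or less; counted over the 2,014 pairs whose gap is called in the gas phase: the same order in the conductor-like model of acetonitrile in 1,714, the other order in 3, too close to call in 297; this pair is one of those counted.

As for a further pair of this class, what the gap is in the gas phase serves as the estimate in the conductor-like model of acetonitrile, and eight of ten stay within 1.0 kcal/mol of that; a single barrier is another matter: its median move, 0.8 kcal/mol, is at least twice the gap's, 0.4 kcal/mol; none of these numbers says how accurate the continuum model is.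

This pair's own move of the gap, 0.8 kcal/mol, lies within the 1.0 kcal/mol that covers eight cases of ten; the ethyl member has the lower barrier in the gas phase and in the conductor-like model of acetonitrile alike: the order holds.

How often such an estimate holds was counted on some computed cases of the class; for further cases it may hold less often.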